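`COC/[CH:2]=[S+:5]/[O-:6].C[C:1]#[C:8]c1ccoc1`

What can be read off the drawings, before any number? Both reactions start from `COC/[CH:2]=[S+:5]/[O-:6]`, where C2 carries a methoxymethyl group and a double bond to S5, and S5 carries O6. The partner is an alkyne with a methyl group on C1: `C[C:1]#[C:8]c1ccoc1` in the 3-furyl member, `C[C:1]#[C:8]Br` in the bromo member. The one difference is the group on C8. C2-C8 forms and O6-C1 forms, and a ring of five atoms closes. The changed group therefore sits directly on an atom that gains a bond, and C1, the neighbour of C8, gains the other one.

What might such a change do? The forecaster reasoned that a 3-furyl ring would extend the pi system through C8 and lower the empty orbital of the alkyne. It judged that bromine would offer only weak conjugation at C8. It expected a better stabilised transition state for the 3-furyl member, with the bromo member trailing by a clear margin.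

Barriers are counted from the separated molecules; unless something else is named they are given in electronic energy, in the gas phase, at ωB97M-V/def2-TZVP//B3LYP-D3(BJ)/def2-SVP. The blind forecast that the 3-furyl member would have the lower barrier does not hold: the barrier in electronic energy above the separated molecules at ωB97M-V/def2-TZVP//B3LYP-D3(BJ)/def2-SVP in the gas phase for the 3-furyl member, 21.2 kcal/mol, is higher than that for the bromo member, 19.3 kcal/mol. On the size of the gap, the blind forecast of 2.0 kcal/mol for the gap by which the 3-furyl member would lie below the other, both barriers taken in electronic energy above the separated molecules at ωB97M-V/def2-TZVP//B3LYP-D3(BJ)/def2-SVP in the gas phase, came out 3.9 kcal/mol too large. From one member to the other, the barrier in electronic energy above the separated molecules at ωB97M-V/def2-TZVP//B3LYP-D3(BJ)/def2-SVP in the gas phase of the 3-furyl member lies 1.9 kcal/mol above that of the bromo member.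

A barrier alone leaves open what the two saddle points look like. Bonds and charges need a definition before anyone compares them: the charges are IAO charges and the bond orders are of Wiberg's kind, in the IAO basis, at B3LYP-D3(BJ)/def2-SVP. Where along the path do the saddle points stand? The transition state is early in both members. The group sits on C8. The next thing to ask about is the distance from C8 to C2. The 3-furyl saddle point shows C2-C8 at 2.28 Å and O6-C1 at 2.09 Å at the transition state of the 3-furyl member, and the bromo saddle point shows C2-C8 at 2.29 Å and O6-C1 at 2.21 Å at the transition state of the bromo member. Does anything else stay put between the two? The two members are about the same in the C2-C8 distance, the charge on C2 and the charge on O6, all at the transition state. And how do the O6-C1 distances compare, with C1 standing next to C8? O6-C1 at the transition state of the 3-furyl member, 2.09 Å, is shorter than that bond at the transition state of the bromo member, 2.21 Å. How evenly do the two bonds change in the 3-furyl member? At the transition state of the 3-furyl member, C2-C8 and O6-C1 are about equally far along.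

What charge sits on C8, the carbon that carries the changed group? The charge on C8 at the transition state of the bromo member, -0.26 e, is more negative than that at the transition state of the 3-furyl member, -0.11 e.

Where does each step end? The products are `COC[C@H]1SOC(C)=C1c1ccoc1` and `COC[C@H]1SOC(C)=C1Br`. The reaction energy in electronic energy between the separate, relaxed molecules of the two sides at ωB97M-V/def2-TZVP//B3LYP-D3(BJ)/def2-SVP in the gas phase for the 3-furyl member, -52.8 kcal/mol, is higher than that for the bromo member, -60.5 kcal/mol.

Does the barrier go along with the O6-C1 distance at the transition state?

In this pair the lower barrier in electronic energy above the separated molecules at ωB97M-V/def2-TZVP//B3LYP-D3(BJ)/def2-SVP in the gas phase goes with the longer O6-C1 distance at the transition state.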